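The forecaster saw two drawn structures, the list of bonds that change, the method and the medium; it saw no energy, no optimised geometry and no frequency. The reactant is `[H]/N=C\[N@H+:3]([O-:7])[CH3:4]`. In it N3 carries a formal positive charge, a hydrogen, the methyl carbon C4 and the oxygen O7, which carries the formal negative charge; the remaining substituent on N3 is the carbon of a carbon-nitrogen double bond. The product is `[H]/N=C\[NH:3][O:7][CH3:4]`, a neutral molecule in which the methyl group stands on oxygen. Two bonds are involved. C4-N3 breaks. C4-O7 forms. N3 and O7 are bonded to each other on both sides of the arrow, so the methyl carbon moves from one atom to its direct neighbour.

The forecaster pictured the migrating carbon held weakly by both N3 and O7 in a three-membered arrangement. It reasoned that bonding of this kind at a saturated carbon is poor, so the shift should be costly. Two things were expected to ease the cost. The forecaster argued that a charge-separated reactant without any surrounding medium should release much energy on becoming neutral. It also thought that the neighbouring amidine carbon could help N3 as the positive charge fades. From the expected release of energy the forecaster inferred a pull of the saddle point toward the reactant side, but it judged that the small ring would keep both distances long, and it concluded that the transition state should be called central. The breaking bond was expected to be the more stretched of the two, and the forming bond was guessed to be only slightly shorter.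

Geometry comes before energy. In the optimised reactant the methyl group is attached with C4-N3 measuring 1.49 Å at the reactant end of the path. At the saddle point the structure has C4-N3 measuring 1.80 Å at the transition state. On this distance, the forecast of 2.00 Å for C4-N3 came out 0.20 Å too long. The other contact of the methyl carbon appears as C4-O7 measuring 1.87 Å, and the path ends with C4-O7 measuring 1.42 Å at the product end of the path. The blind forecast of 1.95 Å for C4-O7 at the transition state came out 0.08 Å too long, which counts as a hit. The guess that the breaking bond would be the more stretched of the two did not hold: at the saddle point C4-N3 is shorter than C4-O7. The saddle point carries a single imaginary frequency of 924i cm-1. Within that mode, C4-N3 makes up 61% of the stretching of the two forming and breaking bonds in the imaginary mode, and C4-O7 makes up 39% of the stretching of the two forming and breaking bonds in the imaginary mode.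

How far the bonding has moved is a separate question, and it needs a definition: by bond order is meant the Wiberg bond order in the IAO basis, by charge the IAO charge, at B3LYP-D3(BJ)/def2-SVP. The methyl carbon keeps a C4-N3 bond order of 0.49 at the transition state and has a C4-O7 bond order of 0.40. Counted as progress, C4-N3 stands at 48% of its change in bond order, while C4-O7 stands at 36% of its change in bond order. For the pair, the two forming and breaking bonds have made 42% of their change in bond order on average. Along the path the bonds change in one stage. As to where the saddle point lies, the blind forecast that the transition state would be central holds: the saddle point is central.

The charges can be followed atom by atom. The oxygen goes from -0.66 e on O7 at the reactant end of the path to -0.54 e on O7 at the transition state. The nitrogen goes from 0.15 e on N3 at the reactant end of the path to -0.07 e on N3 at the transition state. The methyl carbon goes from -0.30 e on C4 at the reactant end of the path to -0.14 e on C4 at the transition state.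

Energies come last, and their convention is stated once: what follows is electronic energy at ωB97M-V/def2-TZVP on geometries from B3LYP-D3(BJ)/def2-SVP in the gas phase wherever nothing else is named, with each barrier counted from the minimum at the reactant end of the path. The step as a whole has a -20.1 kcal/mol reaction energy in electronic energy between the minima at the two ends of the path at ωB97M-V/def2-TZVP//B3LYP-D3(BJ)/def2-SVP in the gas phase. Two other methods were applied to the same geometries. One yields a barrier of 54.8 kcal/mol in electronic energy above the minimum at the reactant end of the path at B3LYP-D3(BJ)/def2-SVP in the gas phase. Another yields a barrier of 59.2 kcal/mol in electronic energy above the minimum at the reactant end of the path at M06-2X/def2-TZVP//B3LYP-D3(BJ)/def2-SVP in the gas phase. The reference method of this text puts the methyl shift at a barrier of 57.6 kcal/mol in electronic energy above the minimum at the reactant end of the path at ωB97M-V/def2-TZVP//B3LYP-D3(BJ)/def2-SVP in the gas phase. Against that height, the blind forecast of 38.0 kcal/mol for the barrier in electronic energy above the minimum at the reactant end of the path at ωB97M-V/def2-TZVP//B3LYP-D3(BJ)/def2-SVP in the gas phase came out 19.6 kcal/mol too low.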